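`C[C@@H:3]1[CH:6]=[C:9](Oc2ccccc2)[CH2:7][C:8](=O)[O:1]1`

A methyl group sits on C3, which also carries the ring oxygen O1, and a phenoxy group sits on C9, which is joined to C6 by the ring double bond. The methylene carbon C7 links C9 to the carbonyl carbon C8. The reactant is a six-membered lactone. The reaction as drawn is `C[C@@H:3]1[CH:6]=[C:9](Oc2ccccc2)[CH2:7][C:8](=O)[O:1]1>>C/[CH:3]=[CH:6]/[C:9](Oc1ccccc1)=[CH2:7].O=[C:8]=[O:1]`. The step drawn here, read from left to right, is a retro-hetero-Diels-Alder loss of carbon dioxide from a 3,6-dihydro-2-pyranone to a diene. C7-C8 and C3-O1 break. C3-C6, C7-C9 and O1-C8 each rise to a double bond, and C9-C6 drops to a single bond.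

The forecaster reasoned that two strong sigma bonds must break for a gain of only one new pi bond and the second carbonyl of carbon dioxide. The methyl group on C3 should ease the loosening of the carbon-oxygen bond. The phenoxy group on C9 should lower the climb slightly by donating into the forming allylic system. The forecaster argued that carbon dioxide, the conjugated diene and the release of the ring should nearly pay for the two broken bonds. It reasoned that they should fall short of paying in full and leave the reaction uphill in electronic energy.

The level is ωB97M-V/def2-TZVP//B3LYP-D3(BJ)/def2-SVP in the gas phase and the energies are given in electronic energy, unless something else is named; a barrier is counted from the reactant at its lowest located minimum. The climb to the saddle point amounts to a barrier in electronic energy above the reactant at its lowest located minimum at ωB97M-V/def2-TZVP//B3LYP-D3(BJ)/def2-SVP in the gas phase that comes to 33.4 kcal/mol. The blind forecast of 44.0 kcal/mol for the barrier in electronic energy above the reactant at its lowest located minimum at ωB97M-V/def2-TZVP//B3LYP-D3(BJ)/def2-SVP in the gas phase was 10.6 kcal/mol too high.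

With zero-point energy, the step shows a barrier in electronic energy with zero-point energy above the reactant at its lowest located minimum at ωB97M-V/def2-TZVP//B3LYP-D3(BJ)/def2-SVP in the gas phase that comes to 31.5 kcal/mol. The enthalpy of activation is the heat content of the saddle point minus that of the reactant, each with its zero-point and thermal energy added to the electronic energy. In enthalpy, the step shows a barrier in enthalpy above the reactant at its lowest located minimum at ωB97M-V/def2-TZVP//B3LYP-D3(BJ)/def2-SVP in the gas phase that comes to 31.4 kcal/mol. The harmonic free energy yields a barrier in free energy (harmonic, 1 atm) above the reactant at its lowest located minimum at ωB97M-V/def2-TZVP//B3LYP-D3(BJ)/def2-SVP in the gas phase that comes to 32.9 kcal/mol. A change of standard state yields a barrier in free energy (harmonic, 1 M) above the reactant at its lowest located minimum at ωB97M-V/def2-TZVP//B3LYP-D3(BJ)/def2-SVP in the gas phase that comes to 32.9 kcal/mol. The treatment of low modes after Grimme yields a barrier in free energy (low modes after Grimme, 1 atm) above the reactant at its lowest located minimum at ωB97M-V/def2-TZVP//B3LYP-D3(BJ)/def2-SVP in the gas phase that comes to 31.9 kcal/mol. With the same change of standard state, the step has a barrier in free energy (low modes after Grimme, 1 M) above the reactant at its lowest located minimum at ωB97M-V/def2-TZVP//B3LYP-D3(BJ)/def2-SVP in the gas phase that comes to 31.9 kcal/mol.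

The structures can stay while the method changes. Keeping the structures of the saddle point and of the minima on both sides as B3LYP-D3(BJ)/def2-SVP gave them, the barrier in electronic energy above the reactant at its lowest located minimum in the gas phase is 27.8 kcal/mol at B3LYP-D3(BJ)/def2-SVP, 36.6 kcal/mol at M06-2X/6-31G(d), 35.0 kcal/mol at M06-2X/def2-TZVP, 32.5 kcal/mol at ωB97X-D/def2-TZVP and 33.4 kcal/mol at ωB97M-V/def2-TZVP. Three comparisons start from the level of the geometries. In electronic energy in the gas phase, the change from B3LYP-D3(BJ)/def2-SVP to M06-2X/6-31G(d)//B3LYP-D3(BJ)/def2-SVP raises the barrier, counted from the reactant at its lowest located minimum, by 8.8 kcal/mol. Likewise, in electronic energy in the gas phase, the change from B3LYP-D3(BJ)/def2-SVP to M06-2X/def2-TZVP//B3LYP-D3(BJ)/def2-SVP raises the barrier, counted from the reactant at its lowest located minimum, by 7.2 kcal/mol. Finally, in electronic energy in the gas phase, the change from B3LYP-D3(BJ)/def2-SVP to ωB97X-D/def2-TZVP//B3LYP-D3(BJ)/def2-SVP raises the barrier, counted from the reactant at its lowest located minimum, by 4.7 kcal/mol.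

Continuum media come last. Going from the gas phase to a conductor-like polarizable continuum model of acetonitrile at B3LYP-D3(BJ)/def2-SVP, in electronic energy, lowers the barrier, counted from the reactant at its lowest located minimum, by 3.3 kcal/mol. With the other model of that solvent, going from the gas phase to the SMD (solvation model based on density) continuum model of acetonitrile at B3LYP-D3(BJ)/def2-SVP, in electronic energy, lowers the barrier, counted from the reactant at its lowest located minimum, by 2.2 kcal/mol. For a second solvent, going from the gas phase to a conductor-like polarizable continuum model of toluene at B3LYP-D3(BJ)/def2-SVP, in electronic energy, lowers the barrier, counted from the reactant at its lowest located minimum, by 1.7 kcal/mol. With its other model, going from the gas phase to the SMD (solvation model based on density) continuum model of toluene at B3LYP-D3(BJ)/def2-SVP, in electronic energy, moves the barrier, counted from the reactant at its lowest located minimum, by 0.7 kcal/mol, which counts as about the same.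

The path ends with a -1.4 kcal/mol reaction energy in electronic energy between the minima at the two ends of the path at B3LYP-D3(BJ)/def2-SVP in the gas phase. The same path shows a 0.1 kcal/mol reaction energy in electronic energy between the minima at the two ends of the path at ωB97M-V/def2-TZVP//B3LYP-D3(BJ)/def2-SVP in the gas phase. The step has a 2.7 kcal/mol reaction energy in electronic energy between the separate, relaxed molecules of the two sides at ωB97M-V/def2-TZVP//B3LYP-D3(BJ)/def2-SVP in the gas phase. The blind forecast of 8.0 kcal/mol for the reaction energy in electronic energy between the separate, relaxed molecules of the two sides at ωB97M-V/def2-TZVP//B3LYP-D3(BJ)/def2-SVP in the gas phase was 5.3 kcal/mol too high.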